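A: Read the structure as drawn, `[H]/N=[C:6](\[O:8][CH:4]=[O:1])[CH3:3]`. C6 carries an imine nitrogen, a methyl group at C3, and the oxygen O8. O8 is tied to the formyl carbon C4, and C4 bears the carbonyl oxygen O1.

B: And the products?

A: `N=[C:6]=[CH2:3]` and `[OH:1][CH:4]=[O:8]`. To get there, the hydrogen H3 must leave the methyl carbon and end up on the carbonyl oxygen. O1-H3 forms, C3-H3 breaks, C6-O8 breaks.

B: What about the bonds in between?

A: As drawn, C3-C6 rises to a double bond. In the formyl part the two oxygens trade roles: O8-C4 rises to a double bond, and C4-O1 drops to a single bond.

B: Count the atoms that take part.

A: O1, H3, C3, C6, O8, C4. At the saddle point these reacting atoms form a ring of six atoms.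

B: The imine nitrogen stays outside that ring?

A: Yes, it is bonded to C6 on both sides of the arrow and its own hydrogen is untouched.

B: Where were the geometries found?

A: The saddle point and the minima on both sides of it were optimised at B3LYP-D3(BJ)/def2-SVP; every other level is a single point on those geometries.

B: Then my questions. How high is the climb to the saddle point? By how much does that number move when the functional and the basis set are exchanged? Does the energy difference between the two ends of the path move as well?

A: One convention to begin with: unless something else is named, an energy here is an electronic energy at B3LYP-D3(BJ)/def2-SVP in the gas phase, and a barrier is counted from the minimum at the reactant end of the path.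

B: Go on, the barriers.

A: The calculation gives this: on the geometries optimised at B3LYP-D3(BJ)/def2-SVP, the saddle point's and those of the minima on both sides, the barrier in electronic energy above the minimum at the reactant end of the path in the gas phase comes to 41.4 kcal/mol at B3LYP/def2-SVP, 46.0 kcal/mol at M06-2X/def2-TZVP, 44.3 kcal/mol at ωB97M-V/def2-TZVP and 41.4 kcal/mol at B3LYP-D3(BJ)/def2-SVP.

B: Now the two ends of the path, starting with the level of the geometries.

A: There the calculation gives a reaction energy of 18.5 kcal/mol in electronic energy between the minima at the two ends of the path at B3LYP-D3(BJ)/def2-SVP in the gas phase.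

B: And with the same functional, the correction term left off?

A: That yields a reaction energy of 18.0 kcal/mol in electronic energy between the minima at the two ends of the path at B3LYP/def2-SVP//B3LYP-D3(BJ)/def2-SVP in the gas phase.

B: The next functional?

A: It gives a reaction energy of 19.1 kcal/mol in electronic energy between the minima at the two ends of the path at M06-2X/def2-TZVP//B3LYP-D3(BJ)/def2-SVP in the gas phase.

B: And the remaining one?

A: From it comes a reaction energy of 19.3 kcal/mol in electronic energy between the minima at the two ends of the path at ωB97M-V/def2-TZVP//B3LYP-D3(BJ)/def2-SVP in the gas phase.

B: Back to the barrier, then. What is each shift against the level of the geometries, in the same order?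

A: By the calculation, going from B3LYP-D3(BJ)/def2-SVP to B3LYP/def2-SVP//B3LYP-D3(BJ)/def2-SVP, in electronic energy in the gas phase, moves the barrier, counted from the minimum at the reactant end of the path, by 0.0 kcal/mol, which counts as about the same.

B: Next.

A: Going from B3LYP-D3(BJ)/def2-SVP to M06-2X/def2-TZVP//B3LYP-D3(BJ)/def2-SVP, in electronic energy in the gas phase, raises the barrier, counted from the minimum at the reactant end of the path, by 4.5 kcal/mol.

B: And the remaining level?

A: Going from B3LYP-D3(BJ)/def2-SVP to ωB97M-V/def2-TZVP//B3LYP-D3(BJ)/def2-SVP, in electronic energy in the gas phase, raises the barrier, counted from the minimum at the reactant end of the path, by 2.8 kcal/mol.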